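`CO[C:6]1=[CH:7][C:5](=O)[C@@H:3]1Oc1ccccc1`

C5-C3 is the one bond that has to break in `CO[C:6]1=[CH:7][C:5](=O)[C@@H:3]1Oc1ccccc1>>CO/[C:6]([CH:7]=[C:5]=O)=[CH:3]\Oc1ccccc1`, and three other bonds change their order. C5-C7 rises to a double bond, C6-C3 rises to a double bond, and C7-C6 drops to a single bond. No new connection between two atoms appears in the drawing: all four bonds join atoms that are already joined on the left, including the one that is lost.

The reactant has a four-membered ring. Its atoms run from C3 to C5, on to C7 and C6, and back to C3. C5 carries the carbonyl oxygen, C6 the methoxy group, C3 the phenoxy group and a hydrogen, and C7 a hydrogen. On the right the ring is gone, and an open chain runs from the oxygen on C5 through C7 and C6 to C3. The methoxy group stays on C6 and the phenoxy group stays on C3. Two double bonds now meet at C5, one to its oxygen and one to C7, and a double bond joins C6 and C3. As drawn, from left to right, this step is an electrocyclic ring opening of a cyclobutenone to a vinylketene.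

The bond to watch along the path is C5-C3, the one that has to break. By bond order is meant the Wiberg bond order in the IAO basis. Barriers are counted from the minimum at the reactant end of the path; unless something else is named they are given in electronic energy, in the gas phase, at B3LYP-D3(BJ)/def2-SVP. How long is C5-C3 at a point on the climb, and where does the energy stand there? In the calculation, at 27% of the stretch of the path in which the bonds change the electronic energy at B3LYP-D3(BJ)/def2-SVP in the gas phase is 12.3 kcal/mol above the minimum at the reactant end of the path, with C5-C3 at 1.77 Å (bond order 0.75).

The next thing to look for is the top of the climb. Where on the path does the transition state lie? On the computed path, the transition state comes at 62% of the stretch of the path in which the bonds change. Judged by how far the bond changes have come, the transition state is late.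

What does C5-C3 look like at that top? At 62% of the stretch of the path in which the bonds change the electronic energy at B3LYP-D3(BJ)/def2-SVP in the gas phase is 21.5 kcal/mol above the minimum at the reactant end of the path, with C5-C3 at 2.15 Å (bond order 0.37). At which point has this bond gone through the middle of its change? For the breaking bond, C5-C3 reaches half of its change at 55% of the stretch of the path in which the bonds change. In how many stages do the bonds change? Along the path the bonds change in one stage.

How high is the barrier that the ring has to pass? At the transition state the calculation finds a barrier of 21.5 kcal/mol in electronic energy above the minimum at the reactant end of the path at B3LYP-D3(BJ)/def2-SVP in the gas phase, next to a barrier of 24.8 kcal/mol in electronic energy above the minimum at the reactant end of the path at ωB97M-V/def2-TZVP//B3LYP-D3(BJ)/def2-SVP in the gas phase.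

Now the other side of the top, where the eye goes back to C5-C3 and to what is left of it. How much bond order remains there, and where does the energy stand? Here, at 74% of the stretch of the path in which the bonds change the electronic energy at B3LYP-D3(BJ)/def2-SVP in the gas phase is 19.6 kcal/mol above the minimum at the reactant end of the path, with C5-C3 at 2.30 Å (bond order 0.21). The point at 74% of that stretch is not the path's end: its energy stands 13.5 kcal/mol above the minimum at the product end of the path. The step carries a reaction energy of 6.1 kcal/mol in electronic energy between the minima at the two ends of the path at B3LYP-D3(BJ)/def2-SVP in the gas phase.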